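`O=C1CCc2c1cc(Sc1ccc(F)cc1F)[c:6]([NH:7][C:2]([C:1](F)(F)[F:5])=[O:3])[cH:4]2`

On both sides of the step every bond stays in place: the ketone ring fused to the benzene ring, the sulfur bridge to the fluorinated ring, and the trifluoromethyl group on C2. We draw the molecule once: `O=C1CCc2c1cc(Sc1ccc(F)cc1F)[c:6]([NH:7][C:2]([C:1](F)(F)[F:5])=[O:3])[cH:4]2`. The step is a rotation about the carbon-nitrogen bond of an N-aryl amide. The moving part is C2-N7, which joins the carbonyl carbon C2 to N7, and N7 also carries H7 and the ring carbon C6. Geometries and energies were computed with OrbMol v2, a neural network potential. Before the turn C6 stands on the side of O3, and after the turn H7 does.

The forecaster pictured the start as an ordinary secondary amide, with the ring lying nearly in the amide plane, the hydrogen on C4 touching O3 and H7 reaching toward sulfur. Turning about C2-N7, the forecaster reasoned, would break the overlap of the nitrogen lone pair with the carbonyl and weaken the contact of H7 with sulfur. The withdrawing trifluoromethyl group made the carbonyl hungrier for that lone pair, which pushed the barrier up, while the aryl ring could take more from nitrogen once the amide overlap was lost and gave part of the cost back. On balance the forecaster placed the barrier a little below that of a simple alkyl amide, or about level with it. In the end form the forecaster saw the ring pressed against the trifluoromethyl group and forced out of plane, losing its conjugation and both contacts, and judged that form clearly less stable than in a plain anilide. At the saddle point the forecaster pictured the axis giving up its partial double bond and stretching toward a single bond.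

Now we fill in the board. All is gas phase and electronic energy, with the first minimum as the zero, save where noted. The profile gives a climb of 17.6 kcal/mol in electronic energy to the saddle point, with 17.2 kcal/mol as the free energy of activation at 298 K (low modes after Grimme) alongside. Only one starting conformer was followed. The forecast of 19.0 kcal/mol for the barrier in electronic energy was 1.4 kcal/mol too high. A return barrier of 11.0 kcal/mol in electronic energy completes the profile. The end lies 6.6 kcal/mol above the start in electronic energy, and the free energy of the step at 298 K comes to 6.6 kcal/mol. The forecast of 7.5 kcal/mol for end minus start in electronic energy was 0.9 kcal/mol too high. The potential was trained to reproduce ωB97M-V/def2-TZVPD. We turn to the geometry. Before the turn C2-N7 is 1.35 Å, at the saddle point 1.42 Å, after the turn 1.36 Å. The forecast of 1.43 Å for the axis at the saddle point was 0.01 Å too long. C2-O3 reads 1.19 Å at the saddle point, against 1.21 Å before the turn and 1.21 Å after the turn. Before the turn the sum of the three bond angles at N7 is 360°, at the saddle point about 345°, after the turn 359°. The torsion O3-C2-N7-H7 moves from about 180° through 67° at the saddle point to about 10°. The torsion O3-C2-N7-C6 goes from about 5° before the turn to -70° at the saddle point and to about 180° after the turn. At the saddle point C6 and H7 straddle the carbonyl plane and lean toward O3. C6-N7 turns as well on the way, and the departure from flat about C6-N7 is about 0° before the turn, about 25° at the saddle point and about 55° after the turn. The group joined through C2-C1 turns as well, and the dihedral angle N7-C2-C1-F5 reads -178° at the saddle point, against about 110° before the turn and about -80° after the turn. The bond can also turn with the nitrogen pyramid inverted; that saddle point was not computed.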